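At the reactant end of the path, before any bond has started to change, there is one molecule, `O=[c:6]1[o:3][c:5](-c2cccc(-c3ccccc3F)c2)[n:7][s:2]1`. At the other end stand two molecules, `O=[C:6]=[O:3]` and `Fc1ccccc1-c1cccc([C:5]#[N+:7][S-:2])c1`. The step drawn here, read from left to right, is a loss of carbon dioxide from a 1,3,4-oxathiazol-2-one to a nitrile sulfide.

What is the reactant built from? It holds a five-membered ring of two carbons and three heteroatoms: oxygen, nitrogen and sulfur. Walking round the ring from the carbonyl carbon, C6 is bonded to O3, O3 to C5, C5 to N7, N7 to S2, and S2 back to C6.

What do the reacting atoms carry beyond the ring bonds? C6 carries the exocyclic oxygen of its carbonyl group. C5 bears the ring's one carbon substituent, a phenyl ring. That phenyl ring has another aryl ring at its meta position, a fluorophenyl ring whose fluorine stands ortho to the bond joining the two aryl rings. O3, N7 and S2 carry no substituent.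

Which bonds break, and which form? Two bonds break, C5-O3 and S2-C6, and both are ring bonds. Between atoms that were apart in the reactant, no new bond forms. Cutting these two bonds opens the ring and divides it into two fragments.

Where does each atom go? O3 stays on C6, and the carbonyl oxygen stays there as well, so these three atoms make up the carbon dioxide. C5, N7 and S2 remain linked in a chain, and this chain keeps the whole biaryl group on C5.

What becomes of the bonds that remain? C6-O3, a single bond in the ring, rises to a double bond, which gives the carbon dioxide its two equal double bonds as drawn. C5-N7 is drawn as a triple bond in the nitrile sulfide. The bond between nitrogen and sulfur stays in place, and the drawn product puts a formal positive charge on N7 and a formal negative charge on S2.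

At B3LYP-D3(BJ)/def2-SVP in the gas phase: electronic energies, counted from the minimum at the reactant end of the path; a bond's progress is the share made of its change in Wiberg bond order between the path's two ends. This step's barrier is 33.6 kcal/mol and its reaction energy +8.4 kcal/mol. The saddle point has C5-O3 at 2.05 Å (bond order 0.27) and S2-C6 at 2.19 Å (bond order 0.53). On the mean the two breaking bonds have come 62% of their way at the saddle point; the 44 steps of its class computed alike show a median of 62%, eight of ten between 61% and 63%: this step lies at that median. These steps split at their median reaction energy, +8.6 kcal/mol: the less uphill half has its saddle points at a median of 62%, the other half at 62%: within a point of each other: in this class the two halves do not part; this step is of the less uphill half. Three classes, computed alike and ordered by their median reaction energies, each with that median and, behind it, the median of how far the bonds have come at its saddle points: a diimide reduction of an alkyne, 67 steps: -89.5 kcal/mol, 15%; a loss of carbon dioxide from a beta-lactone ([2+2] cycloreversion to an alkene), 142 steps: -14.7 kcal/mol, 59%; this step's class, 44 steps: +8.6 kcal/mol, 62%. Of every 100 steps of this step's class 100 have the bond in C5-O3's place further along at the saddle point, 0 the one in S2-C6's place, and in 0 the two are level or no call can be made; in this step C5-O3 is the further along. A next step of this step's class has one point to allow for around the class's median: eight of ten or more of its steps keep within that. This step's barrier is better taken from ωB97M-V/def2-TZVP, which on the same geometries gives 41.1 kcal/mol. ωB97M-V/def2-TZVP also gives this step a reaction energy of +17.3 kcal/mol, though it may overshoot there. At ωB97M-V/def2-TZVP the median reaction energy for this step's class would be about +18 kcal/mol in place of +8.6 kcal/mol.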